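`[H]/N=[CH:6]\[CH2:5]/[C:9](C)=[N:4]/[H]`

As drawn, a methylene group, C5, stands between two carbons that each carry a carbon-nitrogen double bond: `[H]/N=[CH:6]\[CH2:5]/[C:9](C)=[N:4]/[H]>>[H]/N=[CH:6]\[NH:4][C:9](C)=[CH2:5]`. In this step, as in every member of its class, a carbon-nitrogen bond forms, a carbon-carbon bond breaks, a carbon-carbon single bond becomes a double bond and a carbon-nitrogen double bond becomes a single bond; the members are steps that start from one molecule, all from a public data set and recomputed here. For the class it counts which bonds change and which of them share an atom, nothing else in the molecule; no member has more than 10 non-hydrogen atoms. What sits on each reacting atom in the reactant? C6 bears one hydrogen and a double bond to an unlabelled nitrogen, and that nitrogen carries a hydrogen of its own. C5 bears two hydrogens. C9 bears a methyl group and is double-bonded to N4, and N4 bears one hydrogen. You can read the reactant as an open chain with no formal charge: the unlabelled nitrogen, C6, C5, C9 and N4, with the methyl group as its one branch, on C9. Which bonds change, and between which atoms? The unit made of C6 and its nitrogen changes its point of attachment, from C5 to N4: N4-C6 forms and C6-C5 breaks. C9-C5 rises to a double bond, and N4-C9 drops to a single bond. At the saddle point, N4, C6, C5 and C9 form a ring of four atoms. What is new in the product? N4 now stands between C6 and C9, and C5 is a methylene end double-bonded to C9. One level throughout, B3LYP-D3(BJ)/def2-SVP, gas phase, geometries and harmonic frequencies included; in this class one molecule passes through the saddle point; each barrier is taken from the minimum at the reactant end of the path. The zero-point energy is the vibrational energy left at absolute zero; the saddle point's share less the starting point's is added to the electronic barrier. This step's barrier: 57.8 kcal/mol in electronic energy, 55.7 kcal/mol with zero-point energy; the correction is -2.1 kcal/mol. 281 of this class's steps give a median correction of -2.1 kcal/mol; their middle four fifths span -3.2 kcal/mol to -1.4 kcal/mol; the step told here lies inside that range. With only the electronic barrier of a further step in hand: take off 2.1 kcal/mol, keep 1.1 kcal/mol as margin; at least four of five counted steps lay inside. 57.8 kcal/mol less 2.1 kcal/mol leaves 55.7 kcal/mol; computed: 55.7 kcal/mol; the gap, 0.0 kcal/mol, lies inside the margin.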